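Before any energy, what does the drawing itself establish? The step as drawn is `CCC/[CH:6]=[CH:9]/[C:3](C)=[N+:8]=[N-:4]>>CCC[C@H:6]1[CH:9]=[C:3](C)[N:8]=[N:4]1`. C6 carries a propyl group and one hydrogen. C9, between C6 and C3, carries a single hydrogen. C3 carries a methyl group and the nitrogen chain, with N8 bonded to C3 and N4 at the open end.

Which bonds have to change? C6-N4 is the new bond, and it closes a five-membered ring of C6, C9, C3, N8 and N4. C9-C3 rises to a double bond, C6-C9 drops to a single bond, and C3-N8 drops to a single bond. The propyl group stays on C6 and the methyl group stays on C3. As drawn, from left to right, this step is a 1,5-electrocyclisation of a vinyldiazo compound to a 3H-pyrazole.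

The drawing stops there, and three things remain to be known. How high is the barrier to this ring closure? How much does that figure depend on the level chosen? And where does the ring lie relative to the open chain?

The saddle point and the minima on both sides were optimised at B3LYP-D3(BJ)/def2-SVP, and each other level named below is a single point on those structures. What follows is electronic energy at B3LYP-D3(BJ)/def2-SVP in the gas phase, with each barrier counted from the reactant at its lowest located minimum, wherever nothing else is named.

The sceptic begins with the level of the geometry itself, where the ring closure has a barrier of 25.1 kcal/mol at B3LYP-D3(BJ)/def2-SVP in the gas phase, in electronic energy, above the reactant at its lowest located minimum. With the dispersion term removed, the calculation returns a barrier of 26.3 kcal/mol at B3LYP/def2-SVP//B3LYP-D3(BJ)/def2-SVP in the gas phase, in electronic energy, above the reactant at its lowest located minimum. A further level supplies a barrier of 24.7 kcal/mol at PBE0-D3(BJ)/def2-TZVP//B3LYP-D3(BJ)/def2-SVP in the gas phase, in electronic energy, above the reactant at its lowest located minimum. Another brings a barrier of 28.9 kcal/mol at M06-2X/def2-TZVP//B3LYP-D3(BJ)/def2-SVP in the gas phase, in electronic energy, above the reactant at its lowest located minimum. The last level to be asked yields a barrier of 25.8 kcal/mol at ωB97X-D/6-311+G(d,p)//B3LYP-D3(BJ)/def2-SVP in the gas phase, in electronic energy, above the reactant at its lowest located minimum.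

Now the ring against the open chain, in the same order. The level of the geometry has a reaction energy of -7.6 kcal/mol at B3LYP-D3(BJ)/def2-SVP in the gas phase, in electronic energy, between the reactant and the product, each at its lowest located minimum. With the dispersion term removed, there stands a reaction energy of -6.6 kcal/mol at B3LYP/def2-SVP//B3LYP-D3(BJ)/def2-SVP in the gas phase, in electronic energy, between the reactant and the product, each at its lowest located minimum. Next comes a reaction energy of -13.0 kcal/mol at PBE0-D3(BJ)/def2-TZVP//B3LYP-D3(BJ)/def2-SVP in the gas phase, in electronic energy, between the reactant and the product, each at its lowest located minimum. Then comes a reaction energy of -11.8 kcal/mol at M06-2X/def2-TZVP//B3LYP-D3(BJ)/def2-SVP in the gas phase, in electronic energy, between the reactant and the product, each at its lowest located minimum. The last level gives a reaction energy of -15.0 kcal/mol at ωB97X-D/6-311+G(d,p)//B3LYP-D3(BJ)/def2-SVP in the gas phase, in electronic energy, between the reactant and the product, each at its lowest located minimum.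

What separates each barrier from the one at the level of the geometry? For the dispersion term on its own, at B3LYP-D3(BJ)/def2-SVP, in electronic energy, the D3(BJ) dispersion term lowers the barrier, counted from the reactant at its lowest located minimum, by 1.2 kcal/mol. Taking the other levels in turn, in electronic energy in the gas phase, the change from B3LYP-D3(BJ)/def2-SVP to PBE0-D3(BJ)/def2-TZVP//B3LYP-D3(BJ)/def2-SVP moves the barrier, counted from the reactant at its lowest located minimum, by 0.4 kcal/mol: the two values count as about the same. Next, in electronic energy in the gas phase, the change from B3LYP-D3(BJ)/def2-SVP to M06-2X/def2-TZVP//B3LYP-D3(BJ)/def2-SVP raises the barrier, counted from the reactant at its lowest located minimum, by 3.8 kcal/mol. Finally, in electronic energy in the gas phase, the change from B3LYP-D3(BJ)/def2-SVP to ωB97X-D/6-311+G(d,p)//B3LYP-D3(BJ)/def2-SVP moves the barrier, counted from the reactant at its lowest located minimum, by 0.7 kcal/mol: the two values count as about the same.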